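`CN(C)C(=O)[C:6]1=[CH:9][CH2:7]N(C)[CH2:3]1`

Both reacting carbons, C3 and C7, are bonded to a ring nitrogen with a methyl group on it, as you can read from `CN(C)C(=O)[C:6]1=[CH:9][CH2:7]N(C)[CH2:3]1>>CN(C)C(=O)[c:6]1[cH:9][cH:7]n(C)[cH:3]1.[H][H]`. As drawn, from left to right, this step is a loss of dihydrogen from a five-membered ring (a 1,4-elimination across the ring). What is the reactant? Follow its ring and you pass C3, the nitrogen, C7, C9 and C6, with a double bond between C6 and C9. C6 carries a dimethylamide group through its carbonyl carbon and is bonded to C3, while C9 bears one hydrogen and is bonded to C7. C3 and C7 are methylene carbons, with H3 on C3 and H7 on C7. Which bonds change? C3-H3 breaks, H7-C7 breaks, and H7-H3 forms, which gives you the dihydrogen molecule. And what is new in the ring? C6-C3 and C7-C9 each rise to a double bond, C9-C6 drops to a single bond, and you now have a pyrrole in which C3 and C7 each bear one hydrogen. Geometries from B3LYP-D3(BJ)/def2-SVP; on them electronic energies in the gas phase, barriers from the reactant at its lowest located minimum. -0.7 kcal/mol: by so much this step's barrier moves from M06-2X/def2-TZVP, 47.9 kcal/mol, to ωB97M-V/def2-TZVP, 47.2 kcal/mol. In its class the 266 steps computed alike have a median move of -1.1 kcal/mol; eight of ten moves range from -1.7 kcal/mol to -0.9 kcal/mol: this step lies over the upper end of that span. The class's median added to the barrier at M06-2X/def2-TZVP estimates the barrier at ωB97M-V/def2-TZVP for a next step computed alike, 0.6 kcal/mol being the allowance: it held in eight of ten or more of these steps. With nothing added this step's barrier at M06-2X/def2-TZVP lies 0.7 kcal/mol from the one at ωB97M-V/def2-TZVP; the class's median brings it to 46.8 kcal/mol, which is 0.4 kcal/mol off: within the allowance; the allowance is the longer of the span's two sides from the median, so a step beyond the end nearer the median can still lie within the allowance. This step belongs to the 266 steps counted.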